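Look at the chain in `C/[CH:6]=[N:5]/N[N:2]=[C:1]=O` with me. C6 carries a methyl group and a hydrogen and is double-bonded to N5. N5 is tied to a nitrogen that bears a hydrogen, and that nitrogen is tied to N2. N2 is double-bonded to C1, and C1 is double-bonded to an oxygen. Now look at the product, `C[C@H:6]1[C:1](=O)[n:2]2[nH][n:5]21`. What has to happen? C6-C1 forms and N2-N5 forms. In the drawing, C6-N5 drops to a single bond and N2-C1 drops to a single bond. The drawn product holds a ring of four atoms and a ring of three nitrogens, and the two rings share one edge.

What would you say from the drawings alone? A forecaster who saw no number tried. The forecaster reasoned that both small rings would be costly to close, so the product should lie well above the reactant. It reasoned that the barrier should therefore be large. The forecaster pictured C6 as the nucleophilic end, fed through N5 by the nitrogen that bears the hydrogen. The forecaster thought of C1 as the electrophilic centre of its group. It expected C6 to reach for C1 at the start, with opposite charges growing on N5 and N2. The two nitrogens would then collapse onto one another. The forecaster judged that the saddle point would have to pay for the rings already, so it should come late. The forecaster concluded that the path would run in two stages through one saddle.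

Now we walk along the computed path. Two conventions come beforehand. For the energies, energies are given in electronic energy at B3LYP-D3(BJ)/def2-SVP in the gas phase, unless something else is named, and a barrier is counted from the minimum at the reactant end of the path. For the bonds, by bond order is meant the Wiberg bond order in the IAO basis, by charge the IAO charge.

Where do the four reacting atoms stand at the start of the stretch? Watch both closing distances: at 3% of the stretch of the path in which the bonds change the electronic energy at B3LYP-D3(BJ)/def2-SVP in the gas phase is 39.6 kcal/mol above the minimum at the reactant end of the path, with C6-C1 at 2.16 Å (bond order 0.11), N2-N5 at 2.16 Å (0.05). Keep your eye on the same two distances and move on to the top of the profile. Where is that top? The transition state comes at 64% of the stretch of the path in which the bonds change. In the molecule there, at 64% of the stretch of the path in which the bonds change the electronic energy at B3LYP-D3(BJ)/def2-SVP in the gas phase is 67.8 kcal/mol above the minimum at the reactant end of the path, with C6-C1 at 1.61 Å (bond order 0.79), N2-N5 at 1.95 Å (0.48). Which of the two new bonds has come further at this place? C6-C1 is further along than N2-N5 at the transition state.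

Do the two bonds change one after the other? For the carbon-carbon closure, C6-C1 reaches half of its change at 34% of the stretch of the path in which the bonds change. For the nitrogen pair, N2-N5 reaches half of its change at 64% of that stretch. Concerning the sequence, the blind forecast that C6-C1 would change before N2-N5 along the path holds: along the path N2-N5 lags behind C6-C1. The forecast that the transition state would be late holds: judged by how far the bond changes have come, the transition state is late. On the shape of the profile, the forecast that the path would run in two stages does not hold: the path has a single stage.

How high is the climb? The path tops out with a barrier of 67.8 kcal/mol in electronic energy above the minimum at the reactant end of the path at B3LYP-D3(BJ)/def2-SVP in the gas phase. On the same geometries the second method yields a barrier of 61.1 kcal/mol in electronic energy above the minimum at the reactant end of the path at ωB97M-V/def2-TZVP//B3LYP-D3(BJ)/def2-SVP in the gas phase. As to the height, the blind forecast of 42.0 kcal/mol for the barrier in electronic energy above the minimum at the reactant end of the path at B3LYP-D3(BJ)/def2-SVP in the gas phase came out 25.8 kcal/mol too low.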